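`C[C:9]1=[C:4](C=O)[CH2:2][S:8](=O)(=O)[CH2:5]1>>C[C:9]([C:4](C=O)=[CH2:2])=[CH2:5].O=[S:8]=O`

`C[C:9]1=[C:4](F)[CH2:2][S:8](=O)(=O)[CH2:5]1>>C[C:9]([C:4](F)=[CH2:2])=[CH2:5].O=[S:8]=O`

The two reactions shown share their class: either one, taken from left to right as drawn, is a cheletropic loss of sulfur dioxide from a 3-sulfolene to a diene.

The formyl member and the fluoro member each have one molecule on the left-hand side and two on the right-hand side, and the bond changes are the same in each. The left-hand molecule is a five-membered ring. S8, which carries two oxygen atoms, is bonded to the methylene carbons C2 and C5; C2 is bonded to C4, C5 to C9, and a double bond joins C4 and C9, with a methyl group on C9. The right-hand side holds sulfur dioxide, made up of S8 and its two oxygen atoms, and an open-chain diene. C2-S8 and C5-S8 break, and the ring is gone. C2-C4 rises to a double bond, C9-C5 rises to a double bond, and C4-C9 drops to a single bond. The one group changed is the one on C4: the formyl member has a formyl group there, bonded through its carbon, and the fluoro member has a fluorine atom. On each side this group sits directly on C4, an atom whose bonds change, and C4 is next to C2 and C9.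

A difference of 1.0 kcal/mol or less is too close to call; above that, the lower reaction energy is the more negative or less positive one; the structures of reactants and products were optimised once, in the gas phase, and both media use them; either member's reaction energy is a difference between the separate, relaxed molecules of the two sides: right-hand side less left-hand side; the level B3LYP-D3(BJ)/def2-SVP and electronic energy are common to the four reaction energies. The formyl member's reaction energy in the gas phase amounts to 9.9 kcal/mol, the fluoro member's to 5.1 kcal/mol, so that the fluoro member lies 4.8 kcal/mol lower. For the reaction energy in a conductor-like polarizable continuum model of toluene the calculation returns 12.7 kcal/mol for the formyl member and 6.8 kcal/mol for the fluoro member, so that the fluoro member lies 5.9 kcal/mol lower. Subtracting the formyl member's reaction energy from the fluoro member's gives the energy of a formal exchange: the fluoro member's reaction forwards, the formyl member's backwards. The step from the gas phase to the conductor-like model of toluene changes the reaction energy of the formyl member by +2.8 kcal/mol and that of the fluoro member by +1.7 kcal/mol; the difference reads -4.8 kcal/mol in the gas phase and -5.9 kcal/mol in the conductor-like model of toluene and so changes by 1.1 kcal/mol. For this class the count runs over 365 pairs, which draw on 285 reactions: the median shift of a reaction energy is 1.7 kcal/mol in size, the median change of a difference 0.2 kcal/mol; eight in ten differences change by 0.5 kcal/mol or less; a lower member can be named in the gas phase in 269 pairs: in the conductor-like model of toluene the same member is lower in 262, the other in none, and the call is too close in 7; this pair is part of that count. If the pair is a new one of this class, take the difference in the conductor-like model of toluene to be its value in the gas phase: within 0.5 kcal/mol of that value eight times out of ten; of the 269 ranked pairs the ranking survives in 262; single reaction energies are shifted at least twice as much, 1.7 kcal/mol against 0.2 kcal/mol in the median; the accuracy of the continuum model is not what these counts test. Carried over unchanged, this pair's difference would be off by 1.1 kcal/mol, outside the 0.5 kcal/mol allowed; the ranking is the same both times: the fluoro member lies lower in the gas phase and in the conductor-like model of toluene.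

How often such an estimate holds was counted on some computed cases of the class; for further cases it may hold less often.

B3LYP-D3(BJ)/def2-SVP puts the gas-phase reaction energies too low: on the same geometries ωB97M-V/def2-TZVP gives +19.7 kcal/mol for the formyl member and +15.1 kcal/mol for the fluoro member.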